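The drawn structures are those of the reaction `c1c(NC(/[CH:2]=[CH:8]/CN(CC)CC)=O)c(cc2ncnc(c12)N1c2ccccc2CCC1)OC.[CH:4]1C[CH:6]=[CH:3][CH:5]=1>>N(C[C@H:8]1[C@H:2](C(=O)Nc2c(OC)cc3ncnc(c3c2)N2CCCc3ccccc23)[C@@H:6]2C[C@H:4]1[CH:5]=[CH:3]2)(CC)CC`. In the substrate, C8 and C2 are joined by a double bond. C2 bears the amide carbonyl, whose nitrogen sits on a fused aromatic ring system, and C8 bears a methylene group attached to a diethylamino nitrogen. The cyclopentadiene is a five-membered carbon ring with double bonds at C4-C5 and C3-C6, a single bond at C5-C3, and a methylene group joining C4 to C6. Comparing the two sides of the drawing, C8-C4 forms and C2-C6 forms. C8-C2, C4-C5 and C3-C6 each drop to a single bond, and C5-C3 turns into a double bond.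

Read left to right, the step is a Diels-Alder reaction.

The forecaster had the structures, the bonds that change, the method and what was asked, but no number. The forecaster reasoned that the amide carbonyl on C2 would polarise the double bond and make C8 the more electrophilic end. C8-C4 should therefore be the shorter of the two forming bonds. The forecaster argued that an amide would be only a moderate acceptor because nitrogen donation into the carbonyl would be shared with the aryl ring, but that reason is mistaken, as such sharing makes an amide a better acceptor. The forecaster judged that the group on C8 would hinder that terminus and donate slightly through its carbon framework. Both effects should reduce the difference between the two forming bonds compared with a terminal acrylate.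

For the barrier, the forecaster reasoned that one carbonyl acceptor would bring the value well below that of unactivated ethylene. The substituent at the beta carbon should raise it again, which the forecaster mistakenly put down to lost conjugation: that group is attached through a saturated carbon and is not conjugated with the double bond. Cyclopentadiene was thought to help as a pre-planarised diene. The forecaster argued that attractive dispersion between the diene and the large substrate would lower the value further. The forecaster concluded that these factors would balance to give one estimate for the barrier and one for each forming bond.

The energies come first.

The origin of energies and structures is a neural network potential, OrbMol v2. The potential stands in for ωB97M-V with def2-TZVPD. Energies and geometries both carry a correction from a small network trained on like steps at the potential's target DFT level.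

Gas-phase electronic energy is meant, measured from the separated molecules.

The step has a -29.9 kcal/mol reaction energy between the separate, relaxed molecules of the two sides. Its transition state carries a barrier of 12.5 kcal/mol. The blind guess of 14.0 kcal/mol for the barrier ended up 1.5 kcal/mol too high. A single starting conformer lies behind the barrier.

Bonds come next. GFN2-xTB yielded the Wiberg bond orders and the charges. The drawn double bond of the substrate shows a bond order of 1.44 for C8-C2 in the transition state. Within the ring of the cyclopentadiene, the calculation shows a bond order of 1.42 for C4-C5, a bond order of 1.40 for C5-C3 and a bond order of 1.50 for C3-C6.

The new bond at C4 has C8-C4 at 1.56 Å at the product end of the path. The saddle point shows a bond order of 0.39 for C8-C4 in the transition structure and a C8-C4 distance of 2.08 Å at the saddle point. The forecast of 2.16 Å for C8-C4 came out 0.08 Å too long.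

The new bond at C6 has C2-C6 of length 1.57 Å at the product end. The optimised saddle point shows a bond order of 0.26 for C2-C6 in the transition state and a C2-C6 distance of 2.32 Å in the transition state. The guess of 2.29 Å for C2-C6 turned out 0.03 Å too short. The carbonyl group on the alkene lies away from the diene (exo), and the other approach is not told here.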